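`O=c1o[cH:6][cH:7][cH:8][c:9]1C(F)(F)F.c1coc([C:1]#[CH:2])c1>>O=C1O[C@@H:6]2[CH:7]=[CH:8][C@@:9]1(C(F)(F)F)[CH:2]=[C:1]2c1ccco1`

`O=c1o[cH:6][cH:7][cH:8][c:9]1C(F)(F)F.[CH:2]#[CH:1]>>O=C1O[C@H:6]2[CH:7]=[CH:8][C@:9]1(C(F)(F)F)[CH:2]=[CH:1]2`

One class holds both reactions shown: taken from left to right as drawn, either one is a Diels-Alder reaction of a 2-pyrone with an alkyne.

What stays the same in both reactions is the ring on the left-hand side: the pyrone `O=c1o[cH:6][cH:7][cH:8][c:9]1C(F)(F)F`, with its trifluoromethyl group on C9. Beside it stands an alkyne, `[CH:2]#[C:1]c1ccco1` in the 2-furyl member and `[CH:2]#[CH:1]` in the hydrogen member, with a triple bond between C1 and C2. Each left-hand side is two separate molecules, and each right-hand side is one molecule. In both members the right-hand side has two bonds that the left-hand side lacks: C9-C2 forms and C6-C1 forms. These join the alkyne carbons to opposite ends of the pyrone's diene, so a bicyclic skeleton closes, with C6 and C9 as its bridgeheads. Three bridges link those two atoms: C7 and C8, C2 and C1, and the ring oxygen with the carbonyl carbon. No bond is cut outright; what is gone is double and triple bonding. C7-C6 drops to a single bond, C9-C8 drops to a single bond, C8-C7 rises to a double bond, and C2-C1 drops to a double bond. The one group that is changed sits on C1: the 2-furyl member has a 2-furyl ring there, and the hydrogen member has a hydrogen. C1 is itself an atom whose bonds change. On the left-hand side the group stands on this alkyne carbon, and on the right-hand side it stands on the same carbon, now bonded to C6 and double-bonded to C2.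

Reactants and products keep their gas-phase structures, and the solvent model is applied to these in a single-point calculation; which member has the lower, that is the more negative, reaction energy is said only for differences above 1.0 kcal/mol; what is compared throughout is the electronic reaction energy at B3LYP-D3(BJ)/def2-SVP; a reaction energy is, for both members, the difference between the separate, relaxed molecules of the two sides, left-hand side subtracted from right-hand side.

In the gas phase the reaction energy of the 2-furyl member is -40.2 kcal/mol and that of the hydrogen member -38.8 kcal/mol; the two differ by 1.4 kcal/mol, with the 2-furyl member the lower.

In a conductor-like polarizable continuum model of toluene the 2-furyl member shows a reaction energy of -38.6 kcal/mol, the hydrogen member one of -37.2 kcal/mol, so that the 2-furyl member lies 1.4 kcal/mol lower.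

The hydrogen member's reaction energy less the 2-furyl member's equals the energy of an exchange on paper, in which the hydrogen member's reaction runs forwards and the 2-furyl member's backwards.

Putting the conductor-like model of toluene in place of the gas phase shifts the 2-furyl member's reaction energy by +1.6 kcal/mol and the hydrogen member's by +1.6 kcal/mol: the difference stays at +1.4 kcal/mol, the same to the tenth.

From 315 reactions of this class 533 pairs were formed and counted: a reaction energy shifts by 1.1 kcal/mol in the median, a difference by 0.3 kcal/mol (sizes only); eight in ten differences change by 0.5 kcal/mol at most; ranking is possible in the gas phase for 414 pairs: in the conductor-like model of toluene the ranking comes out the same in 395, opposite in none, too close to call in 19; this pair is part of that count.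

For a pair of the class that was not counted, no correction is applied: the difference in the gas phase is taken over in the conductor-like model of toluene, and eight times out of ten that misses by 0.5 kcal/mol or less; the lower member stays the lower in 395 of 414 pairs that can be ranked; single reaction energies are shifted at least twice as much, 1.1 kcal/mol against 0.3 kcal/mol in the median; the 0.5 kcal/mol reflects how the differences scatter, not how accurate the continuum model is.

The rule holds exactly here: the difference is the same to the tenth at both settings; in the gas phase as in the conductor-like model of toluene, the lower reaction energy belongs to the 2-furyl member.

How often such an estimate holds was counted on some computed cases of the class; for further cases it may hold less often.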